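`C/[N:5]=[N+:3](\C)[N-:2]C(=O)C(F)(F)F.C/[CH:7]=[CH:9]/C>>C[N:5]1[N:3](C)[N:2](C(=O)C(F)(F)F)[C@H:9](C)[C@H:7]1C`

`C/[N:5]=[N+:3](\C)[N-:2]C(=O)C(F)(F)F.CO/[CH:9]=[CH:7]/C>>CO[C@H:9]1[N:2](C(=O)C(F)(F)F)[N:3](C)[N:5](C)[C@@H:7]1C`

The pair shown is made of two reactions of a single class: each time, from left to right as drawn, a 1,3-dipolar cycloaddition of an azimine to an alkene.

The single change between the two structures lies on C9 of the alkene: a methyl group in the methyl member, a methoxy group in the methoxy member, joined to C9 through its oxygen. Each left-hand side holds two separate molecules. One is the same azimine in both members, an open chain of three nitrogen atoms, N5, N3 and N2, with a methyl group on N5, a methyl group on N3 and a trifluoroacetyl group on N2; N3 carries a formal positive charge and N2 a formal negative charge. The other is the alkene, with its double bond C7-C9 and a methyl group on C7. Each right-hand side holds one molecule, a saturated five-membered ring of N5, N3, N2, C9 and C7, in which the formal charges on N3 and N2 are gone. Two bonds are new on the right-hand side, N5-C7 and N2-C9, and these close the ring. N5-N3 drops to a single bond, and C7-C9 drops to a single bond. The changed group stands directly on an atom whose bonds change: C9 is an end of the C7-C9 double bond on the left-hand side and an end of the new N2-C9 bond on the right-hand side. There, the changed group and the trifluoroacetyl group stand on neighbouring ring atoms, C9 and N2.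

One definition serves both members: right-hand side less left-hand side, taken between the separate, relaxed molecules of the two sides; reactants and products keep the structures optimised at B3LYP-D3(BJ)/def2-SVP, at whichever level their energy is computed; two reaction energies within 1.0 kcal/mol of each other are too close to call; otherwise the more negative one is named as the lower; gas phase and electronic energy are common to the four reaction energies.

At B3LYP-D3(BJ)/def2-SVP, -44.2 kcal/mol is computed as the reaction energy of the methyl member, -45.0 kcal/mol as that of the methoxy member: too close to call, the difference being 0.8 kcal/mol.

Taken at ωB97M-V/def2-TZVP, the reaction energy is -46.0 kcal/mol in the methyl member's case and -47.6 kcal/mol in the methoxy member's: the methoxy member is lower in reaction energy by 1.6 kcal/mol.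

The difference, the methoxy member's reaction energy less the methyl member's, is itself a reaction energy: that of a formal exchange, the methoxy member's reaction run forwards and the methyl member's run backwards.

The step from B3LYP-D3(BJ)/def2-SVP to ωB97M-V/def2-TZVP changes the reaction energy of the methyl member by -1.8 kcal/mol and that of the methoxy member by -2.6 kcal/mol; the difference reads -0.8 kcal/mol at B3LYP-D3(BJ)/def2-SVP and -1.6 kcal/mol at ωB97M-V/def2-TZVP and so changes by 0.8 kcal/mol.

In this class, where 289 pairs of 214 reactions are counted, 0.8 kcal/mol is the median size of a difference's change, 1.4 kcal/mol that of a reaction energy's shift; in eight pairs out of ten the change is 1.4 kcal/mol or less; 224 pairs can be ranked at B3LYP-D3(BJ)/def2-SVP, and at ωB97M-V/def2-TZVP the ranking is unchanged in 203, reversed in none and lost, as too close, in 21; the pairs counted for the class include this pair.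

Given a further pair from this class, take the difference as it stands at B3LYP-D3(BJ)/def2-SVP and use that value at ωB97M-V/def2-TZVP: eight pairs out of ten stay within 1.4 kcal/mol; of the 224 ranked pairs the ranking survives in 203; for a single reaction energy the median shift is 1.4 kcal/mol: above a difference's 0.8 kcal/mol, yet under twice that; the accuracy of either level is not what these counts test.

This pair's own difference changes by 0.8 kcal/mol between the two settings, within the rule's 1.4 kcal/mol; and a ranking is possible at ωB97M-V/def2-TZVP (the methoxy member lower) but not at B3LYP-D3(BJ)/def2-SVP.

How often such an estimate holds was counted on some computed cases of the class; for further cases it may hold less often.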